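Look at the substituents first, before you touch a bond. The molecule is a furan, `C[c:8]1o[c:2](N)[c:5](N)[c:9]1C`, and every one of its four ring carbons carries a group: an amino group on C2 and on C5, a methyl group on C8 and on C9. The ring oxygen sits between C2 and C8, and C5 and C9 complete the five-membered ring. Now write the step out in full: `C[c:8]1o[c:2](N)[c:5](N)[c:9]1C>>C[C:8]12O[C:2]1(N)[C:5](N)=[C:9]2C`. By its class are meant the steps of two public data sets, computed anew, that share its pattern of bonds formed, broken and changed in order between the same elements.

What do you have to do to the drawn furan to reach the right-hand side? Start with the atoms: both sides hold the same ones, and every hydrogen stays where it is, so you are dealing with a rearrangement of a single molecule. Next, the double bonds. As drawn, the reactant has two in its ring, C2-C5 and C8-C9, with the single bond C5-C9 between them. Which atoms become newly bonded? C2 and C8, the two carbons flanking the oxygen, are linked directly in the product, so C2-C8 forms. Does any bond break outright? None does. C2-C5 drops to a single bond, C8-C9 drops to a single bond, and C5-C9 rises to a double bond.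

And what is new in `C[C:9]1=[C:5](N)[C:2]2(N)O[C:8]12C`? Two rings now share the C2-C8 bond: a three-membered ring of the oxygen, C2 and C8, and a four-membered ring of C2, C5, C9 and C8. C2 now bears the oxygen, its amino group, C5 and C8; C8 bears the oxygen, its methyl group, C2 and C9. Each of these two carbons has four single bonds.

On geometries from B3LYP-D3(BJ)/def2-SVP throughout: electronic energies in the gas phase, with barriers from the minimum at the reactant end of the path. At M06-2X/def2-TZVP this step's barrier is 88.3 kcal/mol, at ωB97M-V/def2-TZVP 87.4 kcal/mol: a move by -0.9 kcal/mol. The 59 steps of its class computed alike show -1.2 kcal/mol in the median for that change, eight of ten between -2.1 kcal/mol and -0.6 kcal/mol: this step lies inside that span. A next step of this class computed alike: its barrier at M06-2X/def2-TZVP plus the class's median, give or take 0.9 kcal/mol, is what to expect at ωB97M-V/def2-TZVP: it held in eight of ten or more of these steps. For this step too the sum came within the allowance: 87.1 kcal/mol, 0.3 kcal/mol from its barrier at ωB97M-V/def2-TZVP; with nothing added the two barriers lie 0.9 kcal/mol apart; this step is itself among the 59 steps counted.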